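`Fc1c(F)c(F)c(N=[C:3]=[N:7]c2c(F)c(F)c(F)c(F)c2F)c(F)c1F.[O:4]=[CH:6][OH:2]`

Study note, start at the atoms. C3 is the central carbon of the carbodiimide, flanked by N7 and by an unlabelled nitrogen, and it carries nothing else. Each of those two nitrogens bears a pentafluorophenyl group. The partner is formic acid: C6 bears one hydrogen, the carbonyl oxygen O4 and the hydroxyl oxygen O2, and H2 sits on O2. With labels, the step is `Fc1c(F)c(F)c(N=[C:3]=[N:7]c2c(F)c(F)c(F)c(F)c2F)c(F)c1F.[O:4]=[CH:6][OH:2]>>Fc1c(F)c(F)c(/N=[C:3](/[NH:7]c2c(F)c(F)c(F)c(F)c2F)[O:4][CH:6]=[O:2])c(F)c1F`. The step drawn here, read from left to right, is an addition of a carboxylic acid to a carbodiimide over a ring of six, giving the O-acylisourea. Two bonds form and one breaks. On the carbodiimide side, O4 forms a new bond to C3, which is C3-O4, and N7-C3 drops to a single bond. N7 takes H2 from the acid: N7-H2 forms and O2-H2 breaks. Inside the acid the two carbon-oxygen bonds trade places: O4-C6 drops to a single bond and C6-O2 rises to a double bond. New in the product `[O:2]=[CH:6][O:4]/[C:3](=N\c1c(F)c(F)c(F)c(F)c1F)[NH:7]c1c(F)c(F)c(F)c(F)c1F` are the links at C3: it now bears O4, N7 and a double bond to the unlabelled nitrogen, while N7 bears the former H2 and O4 bridges C3 and C6, with O2 left on C6 as the carbonyl oxygen. Geometries from B3LYP-D3(BJ)/def2-SVP; on them electronic energies in the gas phase, barriers from the separated molecules. 5.5 kcal/mol at B3LYP-D3(BJ)/def2-SVP, 11.8 kcal/mol at B3LYP-D3(BJ)/def2-TZVP: this step's barrier moves by +6.3 kcal/mol between the two. Computed alike, 53 steps of its class show a median move of +5.5 kcal/mol; eight of ten are found in the span from +5.0 kcal/mol to +6.2 kcal/mol: this step lies over the upper end of that span. On a next step computed alike the B3LYP-D3(BJ)/def2-SVP barrier and the class's median together estimate the barrier that B3LYP-D3(BJ)/def2-TZVP would give, allowance 0.7 kcal/mol: it held in eight of ten or more of these steps. With no median added, this step's two barriers, 5.5 kcal/mol and 11.8 kcal/mol, are 6.3 kcal/mol apart; the sum comes to 11.0 kcal/mol with the median, 0.8 kcal/mol away: outside the allowance. The 53 steps counted include this step.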